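`C[C:8]1(C)[CH:7]=[CH:4][C:5](c2ccc([N+](=O)[O-])cc2)=[CH:3][S:1]1`

Let us start at the board with one position, C5, and the groups we try there: 4-nitrophenyl, cyclopropyl, 4-cyanophenyl, ethyl, 4-bromophenyl, pentafluorophenyl, 3-nitrophenyl, phenoxy, 2-fluorophenyl and 3-cyanophenyl. That makes ten members of one reaction. We draw the first of them with its reacting atoms numbered and leave it up for the whole discussion: `C[C:8]1(C)[CH:7]=[CH:4][C:5](c2ccc([N+](=O)[O-])cc2)=[CH:3][S:1]1>>C[C:8](C)=[CH:7]/[CH:4]=[C:5](/c1ccc([N+](=O)[O-])cc1)[CH:3]=[S:1]`.

The rest of the drawing is shared by all ten. We have a six-membered ring with one sulfur atom in it and two methyl groups on one ring carbon. Going round with the pen, we pass S1, C3, C5, C4, C7 and C8, and then return to S1. The drawn ring holds two double bonds, C5-C3 and C7-C4.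

Now we walk through what the arrow does. One bond breaks, S1-C8, and the ring opens to a chain. S1-C3 rises to a double bond. C8-C7 rises to a double bond. C4-C5 rises to a double bond. C7-C4 drops to a single bond, and C5-C3 drops to a single bond. The open chain carries a carbon-sulfur double bond at one end and the two methyl groups at the other.

Where does the varied group sit relative to all this? C5 stands two bonds from S1 and three bonds from C8. It belongs to neither end of the breaking bond, yet it lies on the path of atoms between them, and it keeps its group throughout.

Let us sort the ten by the atom that C5 holds. Seven members put a carbon of a benzene ring on C5: 4-nitrophenyl, 4-cyanophenyl, 4-bromophenyl, pentafluorophenyl, 3-nitrophenyl, 2-fluorophenyl and 3-cyanophenyl. Cyclopropyl and ethyl put a saturated carbon there. Phenoxy puts an oxygen there, and the benzene ring hangs on that oxygen.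

The seven rings divide again by the place of their substituents. The nitro group and the cyano group each appear twice, para in 4-nitrophenyl and 4-cyanophenyl, meta in 3-nitrophenyl and 3-cyanophenyl. 4-Bromophenyl carries its bromine para. 2-Fluorophenyl has one fluorine ortho, and pentafluorophenyl has fluorine on all five free ring positions.

That gives us our questions. How high is the climb from the closed ring to the transition state, and how much does it differ between these groups of members? When a nitro or cyano group moves from para to meta, what happens to each number? And what else changes from member to member?

For every energy we put up, barriers are counted from the reactant at its lowest located minimum; unless something else is named they are given in electronic energy, in the gas phase, at ωB97M-V/def2-TZVP//B3LYP-D3(BJ)/def2-SVP.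

The calculation has our first drawing opening over a barrier of 31.9 kcal/mol in electronic energy above the reactant at its lowest located minimum at ωB97M-V/def2-TZVP//B3LYP-D3(BJ)/def2-SVP in the gas phase for the 4-nitrophenyl member.

Now we set neighbours side by side, a saturated group against a benzene ring: the barrier in electronic energy above the reactant at its lowest located minimum at ωB97M-V/def2-TZVP//B3LYP-D3(BJ)/def2-SVP in the gas phase for the cyclopropyl member, 32.9 kcal/mol, is higher than that for the 4-cyanophenyl member, 31.8 kcal/mol.

We take one saturated group and one benzene ring again: the barrier in electronic energy above the reactant at its lowest located minimum at ωB97M-V/def2-TZVP//B3LYP-D3(BJ)/def2-SVP in the gas phase for the ethyl member, 32.9 kcal/mol, and that for the 4-bromophenyl member, 32.0 kcal/mol, are about the same.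

Two benzene rings come next: the barrier in electronic energy above the reactant at its lowest located minimum at ωB97M-V/def2-TZVP//B3LYP-D3(BJ)/def2-SVP in the gas phase for the pentafluorophenyl member, 31.7 kcal/mol, and that for the 3-nitrophenyl member, 31.9 kcal/mol, are about the same.

Then the oxygen meets the ring with one fluorine: the barrier in electronic energy above the reactant at its lowest located minimum at ωB97M-V/def2-TZVP//B3LYP-D3(BJ)/def2-SVP in the gas phase for the phenoxy member, 31.2 kcal/mol, and that for the 2-fluorophenyl member, 31.7 kcal/mol, are about the same.

One group remains on the board, and it carries a barrier of 31.9 kcal/mol in electronic energy above the reactant at its lowest located minimum at ωB97M-V/def2-TZVP//B3LYP-D3(BJ)/def2-SVP in the gas phase for the 3-cyanophenyl member.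

The whole spread comes to a range of 1.7 kcal/mol between the lowest and the highest value of the barrier in electronic energy above the reactant at its lowest located minimum at ωB97M-V/def2-TZVP//B3LYP-D3(BJ)/def2-SVP in the gas phase in the series.

We go on to other quantities, one at a time, and we keep our sorting by the atom on C5. How much energy lies between the closed ring and the open chain?

For the saturated groups we have a reaction energy for the cyclopropyl member of 17.6 kcal/mol in electronic energy between the separate, relaxed molecules of the two sides at ωB97M-V/def2-TZVP//B3LYP-D3(BJ)/def2-SVP in the gas phase and a reaction energy for the ethyl member of 17.5 kcal/mol in electronic energy between the separate, relaxed molecules of the two sides at ωB97M-V/def2-TZVP//B3LYP-D3(BJ)/def2-SVP in the gas phase.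

With oxygen on the ring comes a reaction energy for the phenoxy member of 19.3 kcal/mol in electronic energy between the separate, relaxed molecules of the two sides at ωB97M-V/def2-TZVP//B3LYP-D3(BJ)/def2-SVP in the gas phase.

The para-substituted rings bring a reaction energy for the 4-nitrophenyl member of 19.6 kcal/mol in electronic energy between the separate, relaxed molecules of the two sides at ωB97M-V/def2-TZVP//B3LYP-D3(BJ)/def2-SVP in the gas phase and a reaction energy for the 4-cyanophenyl member of 19.5 kcal/mol in electronic energy between the separate, relaxed molecules of the two sides at ωB97M-V/def2-TZVP//B3LYP-D3(BJ)/def2-SVP in the gas phase, and then a reaction energy for the 4-bromophenyl member of 19.5 kcal/mol in electronic energy between the separate, relaxed molecules of the two sides at ωB97M-V/def2-TZVP//B3LYP-D3(BJ)/def2-SVP in the gas phase.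

The meta-substituted rings bring a reaction energy for the 3-nitrophenyl member of 19.1 kcal/mol in electronic energy between the separate, relaxed molecules of the two sides at ωB97M-V/def2-TZVP//B3LYP-D3(BJ)/def2-SVP in the gas phase and a reaction energy for the 3-cyanophenyl member of 19.2 kcal/mol in electronic energy between the separate, relaxed molecules of the two sides at ωB97M-V/def2-TZVP//B3LYP-D3(BJ)/def2-SVP in the gas phase.

The two remaining rings, both with fluorine, give a reaction energy for the pentafluorophenyl member of 18.0 kcal/mol in electronic energy between the separate, relaxed molecules of the two sides at ωB97M-V/def2-TZVP//B3LYP-D3(BJ)/def2-SVP in the gas phase and a reaction energy for the 2-fluorophenyl member of 18.7 kcal/mol in electronic energy between the separate, relaxed molecules of the two sides at ωB97M-V/def2-TZVP//B3LYP-D3(BJ)/def2-SVP in the gas phase.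

Now we turn to the transition state itself, and we need one more convention: by bond order is meant the Wiberg bond order in the IAO basis, by charge the IAO charge, at B3LYP-D3(BJ)/def2-SVP.

Where on the path does that point lie? In the calculation, the transition state is late in all ten members.

How long is the breaking bond there, group by group?

The optimised structures have S1-C8 measuring 2.62 Å at the transition state of the cyclopropyl member, S1-C8 measuring 2.64 Å at the transition state of the ethyl member and S1-C8 measuring 2.60 Å at the transition state of the phenoxy member.

Among the para-substituted rings we read S1-C8 measuring 2.71 Å at the transition state of the 4-nitrophenyl member, S1-C8 measuring 2.70 Å at the transition state of the 4-cyanophenyl member and S1-C8 measuring 2.68 Å at the transition state of the 4-bromophenyl member.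

The meta pair has S1-C8 measuring 2.69 Å at the transition state of the 3-nitrophenyl member and S1-C8 measuring 2.69 Å at the transition state of the 3-cyanophenyl member, and the fluorine rings have S1-C8 measuring 2.68 Å at the transition state of the pentafluorophenyl member and S1-C8 measuring 2.68 Å at the transition state of the 2-fluorophenyl member.

One more quantity goes on the board: what charge does the carbon end of the breaking bond carry in each member?

On the board go 0.12 e on C8 at the transition state of the cyclopropyl member, 0.12 e on C8 at the transition state of the ethyl member and 0.12 e on C8 at the transition state of the phenoxy member.

The para-substituted rings carry 0.14 e on C8 at the transition state of the 4-nitrophenyl member, 0.13 e on C8 at the transition state of the 4-cyanophenyl member and 0.13 e on C8 at the transition state of the 4-bromophenyl member.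

The meta pair carries 0.14 e on C8 at the transition state of the 3-nitrophenyl member and 0.14 e on C8 at the transition state of the 3-cyanophenyl member, and the fluorine rings carry 0.14 e on C8 at the transition state of the pentafluorophenyl member and 0.13 e on C8 at the transition state of the 2-fluorophenyl member.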